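First reaction, as drawn: `[H]/N=C(\N)[C:8](=O)[CH3:1].N[C:9]#[N:2]>>[H]/N=C(\N)[C:8](=O)/[N:2]=[C:9](/N)[CH3:1]`. Second reaction, as drawn: `C[C:14]1=[CH:3][C:13](=[O:10])[C:7](C)(O)[NH:4]1>>C[C:14]1([CH:3]=[C:13]=[O:10])[NH:4][C:7]1(C)O`.

The two share no molecule, and each label below belongs to one drawing alone.

Start with the first reaction. Two molecules go in. One is `[H]/N=C(\N)[C:8]([CH3:1])=O`, a ketone: its carbonyl carbon C8 carries the methyl carbon C1 on one side and an amidine carbon on the other, and that amidine carbon holds an imine nitrogen and an amino group. The other is `[N:2]#[C:9]N`, cyanamide: an amino group on the cyano carbon C9, with the cyano nitrogen N2 triply bonded to it.

Now the bonds, one atom at a time. C1 sits on C8 in the ketone and on C9 in the product, so C1-C8 breaks and C1-C9 forms. N2 has no bond to C8 in cyanamide and has one in the product: C8-N2 forms. C9-N2 drops from a triple to a double bond. Count again: two bonds form, one breaks, one changes order. All four of these bonds run among C1, C8, N2 and C9, and at the transition state these reacting atoms form a ring of four atoms.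

The way I remember it: C8 trades C1 for N2, and C9 keeps N2 and takes on C1. Three things stay put: the carbonyl oxygen on C8, the whole amidine group beside it, and the amino group on C9. What stands at the end is one molecule, `[H]/N=C(\N)[C:8](=O)/[N:2]=[C:9](\[CH3:1])N`, where two stood at the start. C8 is a carbonyl carbon between the old amidine carbon and N2. N2 is double-bonded to C9, and C9 carries C1 and the amino group. That makes a second amidine unit, built from the cyano group and the methyl group, linked to the old one through the carbonyl.

The level is ωB97M-V/def2-TZVP on geometries from B3LYP-D3(BJ)/def2-SVP in the gas phase throughout; the first reaction's barriers are counted from the separated molecules, the second's from the minimum at the reactant end of the path. Temperature 298.15 K; zero-point and thermal terms from a frequency calculation at B3LYP-D3(BJ)/def2-SVP.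

For the first reaction, in kcal/mol: 74.2 in electronic energy, 74.4 with zero-point energy, 73.5 as an enthalpy, 87.2 as a free energy (harmonic, 1 atm), 85.1 as a free energy (low modes after Grimme, 1 M).

Now the second reaction. One molecule goes in, `C[C:14]1=[CH:3][C:13](=[O:10])[C:7](C)(O)[NH:4]1`, and it is a five-membered ring. Walking round it: N4, C14, C3, C13, C7, and back to N4. C14 carries a methyl group and is double-bonded to C3, which carries one hydrogen. C13 is a ketone carbon, double-bonded to O10. C7 carries a methyl group and a hydroxyl group, and N4 carries a hydrogen.

C7 and C14 both sit next to N4, and they are the two ring atoms that become bonded to each other. C7-C14 forms. C7-C13 breaks. That is one bond formed and one broken. C14-C3 drops to a single bond, and C13-C3 rises to a double bond. With the double bond to O10 still drawn on C13, the chain C3, C13, O10 ends up as a ketene. At the transition state, four of the six labelled atoms form a ring, and a bond that changes only in its computed order lies outside it.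

What stands at the end is `C[C:7]1(O)[NH:4][C:14]1(C)[CH:3]=[C:13]=[O:10]`, still one molecule. The five-membered ring is gone. In its place is a three-membered ring of N4, C14 and C7, an aziridine. C7 has kept its methyl and hydroxyl groups. C14 has kept its methyl group and carries the ketene side chain through C3.

The second reaction's barrier in kcal/mol: electronic energy 89.2; with zero-point energy 85.7; enthalpy 85.9; free energy (harmonic, 1 atm) 85.7; free energy (low modes after Grimme, 1 M) 85.5.

Count what enters each saddle point in the two drawings.

At 298.15 K a move of the standard state from 1 atm to 1 M takes 1.9 kcal/mol (RT ln 24.46) off a free-energy barrier where two molecules become one saddle point, as in the first reaction; where one species goes in, as in the second reaction, it changes nothing. Apart from the standard state, the last step moves the first reaction's barrier by about -0.1 and the second's by about -0.2 kcal/mol: the low modes' treatment after Grimme.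

Side by side, the first reaction starts from two molecules, the second reaction from one; in neither is a hydrogen among the atoms whose bonds form or break. Read off the drawings, they are alike in a few ways: each makes one new carbon-carbon bond and breaks one carbon-carbon bond, and each ends as one molecule. They part in much else. The first reaction makes a carbon-nitrogen bond as well, and no drawn molecule in it holds a ring. The second reaction starts from a ring and ends with a ring, and its ketene has no counterpart in the first reaction.

Set the ring contraction beside the joining of the two molecules: zero-point energy shifts the second reaction's barrier by -3.5 and the first reaction's by +0.2 kcal/mol; 3.7 kcal/mol lies between the two steps, and the lower one is the second reaction's.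

Between the cyanamide reaction and the ketene-forming ring contraction, in electronic energy the second reaction's barrier is the higher by 15.0 kcal/mol; in free energy (low modes after Grimme, 1 M) the two lie within 1.0 kcal/mol of each other: the gap has closed to within that mark.

One reaction joins two molecules into a single product, the other rebuilds one ring into another.

Counted as the first reaction's barrier less the second's, the gap goes from -15.0 kcal/mol in electronic energy to -0.4 kcal/mol in free energy (low modes after Grimme, 1 M); of this change by +14.6 kcal/mol, zero-point energy gives +3.7, the step to enthalpy -1.1, the step to free energy +13.9 and the last step -1.9 kcal/mol.

Of the four steps the step to free energy moves the gap most; the parts of the step to free energy and of the last step have opposite signs.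

With a methyl group moving between two carbons in one drawing and a ring contracting in the other, from enthalpy to free energy (harmonic, 1 atm) the first reaction's barrier shifts by +13.7 and the second reaction's by -0.2 kcal/mol; 13.9 kcal/mol lies between the two steps, and the higher one is the first reaction's.

Two molecules are one structure at the saddle point of the cyanamide reaction, with C1, C8, N2 and C9 in their ring of four atoms.

Of the first reaction's step of +13.7 kcal/mol from enthalpy to free energy (harmonic, 1 atm), translation gives +10.7, rotation +5.3, the vibrations -2.3 kcal/mol.

One molecule is still one structure at the saddle point of the ring contraction.

The second reaction: translation 0.0, rotation 0.0, vibrations -0.2 kcal/mol: together the step of -0.2 kcal/mol from enthalpy to free energy (harmonic, 1 atm).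

Across both drawings, of the two steps from enthalpy to free energy, the motion of whole molecules (translation and rotation) gives +16.0 in the first reaction and 0.0 kcal/mol in the second reaction: in the first reaction the vibrations give back a part of what the lost motion costs.

For the cyanamide reaction and the ring contraction, as in 100 of 100 pairs of this kind, the reaction from two molecules has the higher step from enthalpy to free energy.

Where two molecules must meet, the saddle point has less freedom of motion than the separate molecules; the entropy lost, times the temperature, adds to the free-energy barrier.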